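`C[C:1](=[O:6])[C@@:4](O)([O-:2])[C:8](F)(F)F`

Notes for later, starting from the drawing. On the left, C1 carries a methyl group and a double bond to O6, a ketone carbon. Right next to it stands C4, which holds four different groups: a hydroxyl group, the negatively charged O2, the trifluoromethyl group through C8, and C1 itself. The whole species is an anion with its one formal charge on O2.

The reaction as drawn: `C[C:1](=[O:6])[C@@:4](O)([O-:2])[C:8](F)(F)F>>C[C@:1]([O-:6])([C:4](O)=[O:2])[C:8](F)(F)F`

As drawn, from left to right, this step is a 1,2-shift of a carbon group in the hydroxide adduct of an aliphatic 1,2-diketone, the migration step of the benzilic acid rearrangement.

Reading across the arrow, the trifluoromethyl group moves as a unit from C4 to C1, with its three fluorines still on C8. C8-C1 forms and C4-C8 breaks. C1-O6 drops to a single bond and O2-C4 rises to a double bond. The formal charge now stands on O6. On the right, C1 holds four different groups: the methyl group, O6, the trifluoromethyl group and C4. C4 keeps its hydroxyl group. The methyl group stays on C1 throughout, and the two central carbons stay joined on both sides of the arrow.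

Conventions for everything below: unless something else is named, an energy here is an electronic energy at B3LYP-D3(BJ)/ma-def2-SVP (with p functions on hydrogen) in a conductor-like polarizable continuum model of water, and a barrier is counted from the minimum at the reactant end of the path; the geometries were optimised in that medium too. Also, the bond orders are of Wiberg's kind, in the IAO basis. The path has a single stage.

Now along the path, with the migrating carbon C8 as the atom to watch. Where does the transition state lie? The transition state comes at 39% of the stretch of the path in which the bonds change. And how far have the bond changes come there? Judged by how far the bond changes have come at the transition state, 43% on average (under 40% early, over 60% late), the transition state is central; the per cent of the stretch says where it lies on the way, which is another measure. How high is that transition state? The climb comes out as a barrier of 18.8 kcal/mol in electronic energy above the minimum at the reactant end of the path at B3LYP-D3(BJ)/ma-def2-SVP (with p functions on hydrogen) in a conductor-like polarizable continuum model of water. Right beside it goes a barrier of 22.9 kcal/mol in electronic energy above the minimum at the reactant end of the path at ωB97M-V/def2-TZVP//B3LYP-D3(BJ)/ma-def2-SVP (with p functions on hydrogen) in a conductor-like polarizable continuum model of water.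

What lengths and bond orders do C8-C1 and C4-C8 have beyond the transition state? At 51% of the stretch of the path in which the bonds change the electronic energy at B3LYP-D3(BJ)/ma-def2-SVP (with p functions on hydrogen) in a conductor-like polarizable continuum model of water is 18.0 kcal/mol above the minimum at the reactant end of the path, with C8-C1 at 2.36 Å (bond order 0.23), C4-C8 at 2.37 Å (0.15).

And towards the close of the stretch, where do C8-C1 and C4-C8 stand? At 98% of that stretch the energy is 3.2 kcal/mol, with C8-C1 at 1.71 Å (bond order 0.77), C4-C8 at 2.47 Å (0.02).

The point at 98% of that stretch is not the path's end: its energy stands 7.3 kcal/mol above the minimum at the product end of the path. The step carries a -4.1 kcal/mol reaction energy in electronic energy between the minima at the two ends of the path at B3LYP-D3(BJ)/ma-def2-SVP (with p functions on hydrogen) in a conductor-like polarizable continuum model of water.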